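I start with what the forecaster could see. It had the structures, the bonds that change, the level and the medium. It had no number of the calculation: no length, no charge, no energy. So I look at the same drawing.

The step as drawn is `CCC[N@@H+:8](C)[BH3-:7].[CH2:3]=[O:1]>>CCC[N:8](C)[BH2:7].[CH3:3][OH:1]`.

The step drawn here, read from left to right, is a transfer of two hydrogens from an amine borane to a carbonyl group.

Partner A is `[BH3-:7][N@H+:8](C)CCC`, which bears N8, H7, B7 and H8, and partner B is `[CH2:3]=[O:1]`, which bears O1 and C3.

I read the left side. N8 carries a propyl group, a methyl group, H8 and B7. B7 carries H7 and two further hydrogens. N8 bears a formal plus charge and B7 a formal minus charge. In partner B, C3 is double-bonded to O1 and carries two hydrogens. Now the right side. The former H7 sits on C3 and the former H8 sits on O1. C3-O1 drops to a single bond. N8 and B7 stay joined, and both are neutral as drawn. So two bonds form, H7-C3 and H8-O1. Two bonds break, H8-N8 and B7-H7. I commit to that list.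

Now the forecaster's reasoning, step by step. The forecaster reasoned that the boron-hydrogen bond was the weaker and more polarized donor, but it was mistaken about the polarity: the nitrogen-hydrogen bond is the more polarized of the two. It expected H7 to stand roughly midway between B7 and C3, with the new bond to C3 still noticeably stretched. The forecaster argued that the methyl and propyl groups would make N8 less acidic. It expected them to hold H8 back. H8 should have left N8 only modestly. Then the height. The forecaster reasoned that bringing two separated molecules together would carry an entropic cost. It expected that cost to enter any free energy counted from the separated molecules, and it placed its hopes for the number there, in a barrier that would include the freezing of the cyclic arrangement. The forecaster concluded that the transition state would be central.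

Now I turn to the calculation and take one thing at a time. I begin at the saddle point itself. It has a single imaginary frequency of 581i cm-1. The path has a single stage.

Next, the lengths. On the carbon side of H7 I find H7-C3 at 1.11 Å at the product end of the path and H7-C3 at 1.36 Å at the transition state. The forecast of 1.45 Å for H7-C3 was 0.09 Å too long, which counts as a hit.

On the nitrogen side of H8 I find H8-N8 at 1.03 Å at the reactant end of the path and H8-N8 at 1.13 Å at the transition state. The forecast of 1.12 Å for H8-N8 was 0.01 Å too short, which counts as a hit.

The remaining pair shows H8-O1 at 1.40 Å and B7-H7 at 1.39 Å.

Energies come next. The level is ωB97M-V/def2-TZVP//B3LYP-D3(BJ)/def2-SVP in the gas phase, the energies are given in free energy (low modes after Grimme, 1 atm) and a barrier is counted from the separated molecules, unless something else is named. For the step from left to right, the calculation arrives at a reaction energy of -24.1 kcal/mol at ωB97M-V/def2-TZVP//B3LYP-D3(BJ)/def2-SVP in the gas phase, in free energy (low modes after Grimme, 1 atm), between the separate, relaxed molecules of the two sides.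

Then the climb. With the saddle point and the minima on both sides kept as optimised at B3LYP-D3(BJ)/def2-SVP, the barrier in free energy (low modes after Grimme, 1 atm) above the separated molecules in the gas phase comes to 8.7 kcal/mol at B3LYP-D3(BJ)/def2-SVP, 11.5 kcal/mol at B3LYP-D3(BJ)/6-31G(d), 6.2 kcal/mol at PBE0-D3(BJ)/def2-SVP, 15.5 kcal/mol at ωB97X-D/def2-TZVP and 16.5 kcal/mol at ωB97M-V/def2-TZVP. The blind forecast of 28.0 kcal/mol for the barrier in free energy (low modes after Grimme, 1 atm) above the separated molecules at ωB97M-V/def2-TZVP//B3LYP-D3(BJ)/def2-SVP in the gas phase was 11.5 kcal/mol too high.

What does reaching the shape of the saddle point cost each partner? The electronic distortion energy of partner A at B3LYP-D3(BJ)/def2-SVP in the gas phase, 20.5 kcal/mol, is larger than that of partner B, 13.4 kcal/mol. The distorted pair answers with an electronic interaction energy of -36.4 kcal/mol between the two distorted partners at the transition state at B3LYP-D3(BJ)/def2-SVP in the gas phase.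

Now the orbitals of the two partners. The gap from the HOMO of partner A to the LUMO of partner B at B3LYP-D3(BJ)/def2-SVP, 6.0 eV, is smaller than the gap from the HOMO of partner B to the LUMO of partner A at B3LYP-D3(BJ)/def2-SVP, 8.0 eV.

How far has each bond come, and where has the charge gone? The bond orders are of Wiberg's kind, in the IAO basis and the charges are IAO charges, at B3LYP-D3(BJ)/def2-SVP.

I take the charge now. Partner A has given up 0.30 e of charge at the transition state, and partner B has taken up 0.30 e of charge at the transition state. O1 carries a charge of -0.36 e on O1 at the reactant end of the path and a charge of -0.55 e on O1 at the transition state. B7 carries a charge of -0.36 e on B7 at the reactant end of the path and a charge of -0.16 e on B7 at the transition state.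

Then the bonds, pair by pair. For the two bonds at H7, H7-C3 stands at 48% of its change in bond order, and B7-H7 stands at 50% of its change in bond order. For the two bonds at H8, H8-O1 stands at 26% of its change in bond order, and H8-N8 stands at 26% of its change in bond order. The step carries a synchronicity of 0.79 at the transition state. On average the four forming and breaking bonds stand at 38% of their change in bond order at the transition state. The blind forecast that the transition state would be central does not hold: the transition state is early.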